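Tutor, what exactly has to happen in `O=[N+]([O-])c1cccc([C:5]#[CH:9])c1.C[S:3][OH:7]>>C[S@@:3]([C:5](c1cccc([N+](=O)[O-])c1)=[CH2:9])=[O:7]`, and how does the path run from the left side to the right?

Let us take it slowly, and begin with the bonds that have to be made and broken. C9-H7 forms, C5-S3 forms, and O7-H7 breaks. As drawn, from left to right, this step is a syn addition of a sulfenic acid to an alkyne over five centres, giving the vinyl sulfoxide.

Now look at the atoms as drawn. One partner is a benzene ring that bears a nitro group and, in the meta position, a side chain with a carbon-carbon triple bond. C5 is the carbon of that side chain bonded to the ring, and C9 is the terminal carbon, which bears a hydrogen of its own. In the other partner, S3 carries a methyl group and O7, and O7 carries H7. On the right, C5 still bears the ring and now also bears S3, while C9 bears the former H7 as well as its own hydrogen. C9-C5 is drawn triple on the left and double on the right, and S3-O7 single on the left and double on the right. S3 keeps its methyl group and O7, and O7 no longer carries H7. Note that H7 is a different atom from the hydrogen that C9 bears from the outset. Of the two bonds that form, one goes to hydrogen and one joins carbon to sulfur, and each lands on one of the two carbons of the triple bond.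

We need two conventions for the walk along the path. The level here is B3LYP-D3(BJ)/def2-SVP in the gas phase and the kind of energy electronic energy, save where another is named; a barrier is measured from the complex of the two partners. By bond order is meant the Wiberg bond order in the IAO basis, by charge the IAO charge.

Keep your eye on three bonds: C9-H7, C5-S3 and O7-H7. Once 24% of the stretch of the path in which the bonds change lies behind, the electronic energy at B3LYP-D3(BJ)/def2-SVP in the gas phase has come to 10.3 kcal/mol above the complex of the two partners; C9-H7 measures 1.78 Å (bond order 0.11), C5-S3 measures 2.63 Å (0.13), O7-H7 measures 1.00 Å (0.75).

Where does the transition state lie? 52% of the stretch of the path in which the bonds change lies before the transition state. And how high does it stand? The calculation gives a barrier above the complex of the two partners, in electronic energy at B3LYP-D3(BJ)/def2-SVP in the gas phase that comes to 15.1 kcal/mol, with a barrier above the complex of the two partners, in electronic energy at ωB97M-V/def2-TZVP//B3LYP-D3(BJ)/def2-SVP in the gas phase that comes to 18.7 kcal/mol beside it.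

Is it an early or a late transition state? At the transition state the three forming and breaking bonds stand, on average, at 39% of their change in bond order; under 40% counts as early and over 60% as late, so it is early; the per cent of the stretch measures something else, the place on the way. Which of the two bonds at H7, O7-H7 or C9-H7, has moved further by then? O7-H7 and C9-H7 are about equally far along at the transition state.

Do the bonds change together or one after the other? Along the path O7-H7 and C9-H7 change together. Where does each of the three reach half of its change? C9-H7 reaches half of its change at 55% of the stretch of the path in which the bonds change, C5-S3 reaches half of its change at 55% of that stretch, and O7-H7 reaches half of its change at 55% of that stretch. The path runs in one stage.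

Now pass the transition state and look again at C9-H7, C5-S3 and O7-H7. Once 96% of the stretch of the path in which the bonds change lies behind, the electronic energy at B3LYP-D3(BJ)/def2-SVP in the gas phase has come to 11.0 kcal/mol below the complex of the two partners; C9-H7 measures 1.10 Å (bond order 0.89), C5-S3 measures 2.02 Å (0.73), O7-H7 measures 1.96 Å (0.05). The point at 96% of that stretch is not the path's end: its energy stands 6.9 kcal/mol above the minimum at the product end of the path. Overall, the calculation finds a reaction energy of -17.9 kcal/mol between the minima at the two ends of the path, in electronic energy at B3LYP-D3(BJ)/def2-SVP in the gas phase. Oxidised sulfur needs a larger basis than def2-SVP. This step's reaction energy is better taken from ωB97M-V/def2-TZVP, which on the same geometries gives -25.0 kcal/mol.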